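I look at what surrounds the reacting atoms: `[O-][S@+](c1ccccc1)N1CCN(c2ccccc2)C[CH2:9]1.O=C1c2c(cccc2)C([N:1]1[O:6])=O>>[O-][S@+](c1ccccc1)N1CCN(c2ccccc2)C[CH:9]1.C1(=O)[N:1](C(c2c1cccc2)=O)[OH:6]`. C9 is a ring carbon and carries H9. Its neighbour is a ring nitrogen, and that nitrogen bears a sulfur with an oxygen and a phenyl ring. On the other side, O6 is the radical oxygen on N1. N1 sits between two carbonyl groups. I commit to the bonds: C9-H9 breaks and H9-O6 forms.

As drawn, the step is a hydrogen atom transfer to the phthalimide N-oxyl radical.

What should that cost? The forecaster reasoned that the new oxygen-hydrogen bond would be weak for a hydroxyl bond. It expected a small driving force from that. The forecaster thought the adjacent nitrogen would weaken the bond at C9 through its lone pair. It expected the sulfinyl group to pull on that lone pair, and that this would make the nitrogen a weaker donor. The forecaster judged that the two sides would be about balanced. It expected the hydrogen to sit about equally between C9 and O6. The forecaster reasoned that a carbon-hydrogen bond would be naturally longer than an oxygen-hydrogen bond. It expected the breaking bond to be the longer of the two at the transition state.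

Now I go to the transition state. The optimised structure shows H9-O6 of length 1.29 Å and C9-H9 at 1.29 Å in the transition state. On the forming bond, the forecast of 1.21 Å for H9-O6 turned out 0.08 Å too short. The guess of 1.29 Å for C9-H9 turned out right to the printed digit.

I set the neighbouring pictures beside it. The reactant side has C9-H9 of length 1.10 Å at the path's start. The product side has H9-O6 measuring 0.99 Å at the path's product end. I also check the bond between O6 and N1. In the calculation I find N1-O6 measuring 1.25 Å at the path's reactant end, N1-O6 measuring 1.32 Å at the saddle point and N1-O6 measuring 1.36 Å at the product end of the path.

Only now do I need an energy. For that, energies are gas-phase electronic energy, measured from the complex of the two partners. Both geometries and energies were taken from a neural network potential named OrbMol v2. The potential approximates ωB97M-V/def2-TZVPD. Each electronic energy includes a correction from a small network trained on like steps at the potential's target DFT level. The climb comes out as an 18.3 kcal/mol barrier. The blind forecast of 12.0 kcal/mol for the barrier lay 6.3 kcal/mol too low. Just one starting conformer and arrangement of the partners was followed.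

I ask where the step finishes. The calculation closes it with a 9.4 kcal/mol reaction energy, between the path's two minima, the products lying together as one complex. At this level and between these minima, the step lies further uphill than the forecast of a small driving force and about balanced sides. The electronic energies contain no zero-point energy, while a hydrogen moves in this step.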